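Which bonds have to change in `O=[S@:6]1[O:7][CH2:1][CH:8]=[CH:4][C@H:3]1c1ccccn1>>O=[S:6]=[O:7].c1ccc(/[CH:3]=[CH:4]\[CH:8]=[CH2:1])nc1`, and what does the calculation say about this step?

Two bonds have to break: C3-S6 and C1-O7. The step drawn here, read from left to right, is a retro-hetero-Diels-Alder loss of sulfur dioxide from a sultine to a diene.

Start with the left side. The reactant is a six-membered ring of S6, O7, C1, C8, C4 and C3: one sulfur, one ring oxygen and four carbons. S6 is bonded to O7 and to C3, and it carries a further oxygen outside the ring by a double bond. O7 links S6 to C1, a methylene carbon, and C1 is bonded to C8. C8 and C4 share the one carbon-carbon double bond of the ring. C3 joins C4 to S6, holds one hydrogen, and carries a pyridine ring through the pyridine carbon next to its nitrogen. S6 and C3 are both drawn as stereocentres.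

On the right side stand two separate molecules. One is sulfur dioxide, made of S6, O7 and the outer oxygen, and here O7-S6 rises to a double bond. The other is the open-chain diene, in which C3-C4 rises to a double bond, C8-C1 rises to a double bond and C4-C8 drops to a single bond. No bond joins two atoms that were apart in the reactant. The pyridine ring on C3 and the carbon C8 on C4 are drawn cis to each other.

Electronic energies in the gas phase are used throughout; the geometries come from B3LYP-D3(BJ)/def2-SVP and stay the same at both levels; a reaction energy is the difference between the separate, relaxed molecules of the two sides. At B3LYP/def2-SVP this step's reaction energy is 4.4 kcal/mol; at B3LYP-D3(BJ)/def2-SVP it is 12.6 kcal/mol; the shift is +8.2 kcal/mol. For this class (326 counted steps), the median shift is +7.7 kcal/mol and eight of ten fall between +6.0 kcal/mol and +8.9 kcal/mol; this step, one of those counted, lies inside that span. For a further step in this class, add 7.7 kcal/mol to its reaction energy at B3LYP/def2-SVP to estimate the one at B3LYP-D3(BJ)/def2-SVP, usually to within 1.7 kcal/mol (how far that span reaches from its median); that margin is on the change of level alone. Applied to this step, the rule turns 4.4 kcal/mol into 12.1 kcal/mol (plus 7.7 kcal/mol), against 12.6 kcal/mol at B3LYP-D3(BJ)/def2-SVP; the two values lie 0.5 kcal/mol apart, inside the margin.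

How often such an estimate holds was counted on some computed cases of the class; for further cases it may hold less often.

A basis as small as def2-SVP describes oxidised sulfur poorly. On the same geometries the more reliable ωB97M-V/def2-TZVP gives this step a reaction energy of +8.5 kcal/mol.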